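Bonds to make and break in `C[C:4]([CH3:5])=[CH:6][CH-:10][N+:7]#[C:3]c1cccc(F)c1>>C[C:4](=[CH2:5])/[CH:6]=[CH:10]\[N:7]=[CH:3]\c1cccc(F)c1`: H5-C3 is new on the product side, and H5-C5 is gone.

As drawn, from left to right, this step is a [1,6] shift of hydrogen from a methyl group, cis to the dipole on the far carbon of the vinyl group, to the nitrile carbon of a C-vinyl nitrile ylide, giving a 2-azatriene.

Left side: the reactant `C[C:4]([CH3:5])=[CH:6][CH-:10][N+:7]#[C:3]c1cccc(F)c1`, an open-chain ylide. Formal minus charge on C10, formal plus charge on N7, and C3 is the nitrile carbon at the far end of the carbon-nitrogen triple bond. Right side: the product `C=C(C)/C=C\N=C\c1cccc(F)c1`, also an open chain, with no formal charges anywhere.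

Follow the hydrogen. H5 starts on C5, one of the two methyl carbons on C4, and ends on C3. In the reactant C3 carries no hydrogen, and its one substituent is a fluorophenyl ring, with the fluorine meta to C3. In the product C3 bears the former H5 and that ring.

Now the chain between the two reacting carbons, as drawn. C5 ends up as a terminal methylene carbon: C5-C4 rises to a double bond. C4-C6 drops to a single bond, and C6-C10 rises to a double bond. The carbon-nitrogen triple bond is drawn as a double bond on the product side.

Stereo, worth noting for later: the product is drawn with C4 and N7 cis across C6-C10, and with the fluorophenyl ring trans to C10 across the carbon-nitrogen double bond.

For both reaction energies the reactant side's energy is taken off the product side's: a difference between the reactant and the product, each at its lowest located minimum; the level is B3LYP-D3(BJ)/def2-SVP in the gas phase, for geometries and harmonic frequencies too; the class is one in which one molecule becomes another; for the free energies every species is an ideal gas at 1 atm and 298.15 K; the entropy term is minus the temperature times the change of entropy, product side less reactant side, a plus sign for entropy lost.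

This step's reaction energy: -25.1 kcal/mol in electronic energy, -22.4 kcal/mol in free energy; the correction is +2.7 kcal/mol.

This correction is made of +0.6 kcal/mol in zero-point energy and thermal enthalpy and +2.1 kcal/mol in the entropy term.

Over 17,607 computed steps of every class in which one molecule becomes another (up to 26 non-hydrogen atoms), the median correction is +0.1 kcal/mol, four in five from -1.6 kcal/mol to +3.1 kcal/mol; for a step whose class is not counted, that gives the rule by the count of molecules: the electronic reaction energy as it stands, margin 3.0 kcal/mol.

For the 166 steps counted in this class alone the correction has a median of +2.2 kcal/mol and spans +1.3 kcal/mol to +3.2 kcal/mol in four cases of five; the step told here stands inside that range.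

The class's own rule puts the reaction energy in free energy of a further step of the class at its electronic reaction energy plus 2.2 kcal/mol, margin 1.0 kcal/mol, that range's farthest reach from its median, which covers at least four in five of the counted steps; the two margins come from how far the corrections scatter; the error of the level itself is in neither.

This step by the count of molecules: -25.1 kcal/mol unchanged, against -22.4 kcal/mol from the calculation, a gap of 2.7 kcal/mol, inside the count's margin of 3.0 kcal/mol.

With the class known, -25.1 kcal/mol plus 2.2 kcal/mol comes to -22.9 kcal/mol, which leaves 0.5 kcal/mol to the computed -22.4 kcal/mol, inside the class's margin of 1.0 kcal/mol; on this step the class's rule is the closer of the two.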